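Describe how the step `C[C:5]#[CH:3].COc1ccc([S:8][OH:9])cc1>>COc1ccc([S@@:8](/[CH:3]=[CH:5]/C)=[O:9])cc1` runs along its path and state how high its barrier stands. On the left, C3 is the terminal carbon of the alkyne and carries one hydrogen, while C5 is the internal alkyne carbon and carries the methyl group. In the other partner, S8 sits on a para-methoxyphenyl ring and on O9, and O9 carries H9. On the right, S8 is bonded to the ring, to O9 and to C3, and C3 is double-bonded to C5, which bears the former H9 beside the methyl group. The bonds to account for are these: C5-H9 forms, C3-S8 forms and O9-H9 breaks.

As drawn, from left to right, this step is a syn addition of a sulfenic acid to an alkyne over five centres, giving the vinyl sulfoxide.

The forecaster reasoned that soft S8 should engage the alkyne pi system before the transfer of H9 was complete, and it expected C3-S8 to change before C5-H9. It expected both changes in one kinetic event, with no intermediate between them. The forecaster reasoned that the addition should be clearly downhill, with a strong sulfur-oxygen double bond and two sigma bonds gained for a pi bond and an oxygen-hydrogen bond, and it concluded that the transition state should not be late. It reasoned that the small cyclic array and partial charge separation would act against that, and it judged that the transition state should be central. The forecaster judged that such additions to alkynes should have a barrier below that of the alkene case.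

Along the path, energies are given in electronic energy at B3LYP-D3(BJ)/def2-SVP in the gas phase, unless something else is named, and a barrier is counted from the complex of the two partners. Charges are IAO charges and bond orders are Wiberg bond orders in the IAO basis. The atoms to watch are H9, S8 and C3: at 3% of the stretch of the path in which the bonds change the electronic energy at B3LYP-D3(BJ)/def2-SVP in the gas phase is 8.0 kcal/mol above the complex of the two partners, with C5-H9 at 1.92 Å (bond order 0.07), C3-S8 at 2.73 Å (0.08), O9-H9 at 0.99 Å (0.79).

Where does the transition state lie? The transition state comes at 42% of the stretch of the path in which the bonds change. The blind forecast that the transition state would be central holds: the three forming and breaking bonds have made 41% of their change in bond order at the transition state, on average: by that measure (under 40% early, over 60% late) it is central; where it lies on the way, in per cent of the stretch, is another measure. The blind forecast that the path would run in one stage holds: the path runs in one stage.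

How high is the barrier? The calculation gives a 22.6 kcal/mol barrier in electronic energy above the complex of the two partners at ωB97M-V/def2-TZVP//B3LYP-D3(BJ)/def2-SVP in the gas phase. The path's own figure is a 19.0 kcal/mol barrier in electronic energy above the complex of the two partners at B3LYP-D3(BJ)/def2-SVP in the gas phase. The blind forecast of 18.0 kcal/mol for the barrier in electronic energy above the complex of the two partners at B3LYP-D3(BJ)/def2-SVP in the gas phase was 1.0 kcal/mol too low, which counts as a hit.

In what sequence do the bonds change? Along the path O9-H9 and C5-H9 change together. In terms of midpoints, C5-H9 is half changed at 45% of the stretch of the path in which the bonds change, C3-S8 is half changed at 45% of that stretch, and O9-H9 is half changed at 44% of that stretch. The blind forecast that C3-S8 would change before C5-H9 along the path stays open: the calculation does not settle it.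

Then H9 is the atom to look at, between C5 and O9: at 49% of the stretch of the path in which the bonds change the electronic energy at B3LYP-D3(BJ)/def2-SVP in the gas phase is 15.1 kcal/mol above the complex of the two partners, with C5-H9 at 1.18 Å (bond order 0.65), C3-S8 at 2.33 Å (0.53), O9-H9 at 1.44 Å (0.24). The point at 49% of that stretch is not the path's end: its energy stands 31.2 kcal/mol above the minimum at the product end of the path. Overall the step has a reaction energy of -16.1 kcal/mol in electronic energy between the minima at the two ends of the path at B3LYP-D3(BJ)/def2-SVP in the gas phase.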